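Trust nothing yet, and start with what the drawing can show. The step as drawn is `C[N+:6](=[CH2:8])[N-:1]C(=O)C(F)(F)F.C=CC[CH:5]=[CH2:3]>>C=CC[C@H:5]1[CH2:8][N:6](C)[N:1](C(=O)C(F)(F)F)[CH2:3]1`. On the left partner, N6 carries a methyl group, N1 carries the trifluoroacetyl group and C8 is a methylene end. On the other partner, C5 carries the allyl group and C3 is a methylene end, while the far alkene of that allyl group stands unchanged on the right. Two bonds form, C8-C5 and N1-C3, and they close a ring of five atoms. C8-N6 drops to a single bond, and so does C5-C3. As drawn, from left to right, this step is a 1,3-dipolar cycloaddition of an azomethine imine to an alkene.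

What has to be known next? How high does the saddle point stand, what energy goes with the whole step, and how far do those numbers differ from level to level? The saddle point and the minima on both sides were optimised at B3LYP-D3(BJ)/def2-SVP, and every other level here is a single point on those structures. From here on, unless the sentence names something else, read every energy as electronic energy at B3LYP-D3(BJ)/def2-SVP in the gas phase and every barrier as measured from the separated molecules.

For the exo saddle point, the calculation finds a 5.5 kcal/mol barrier at B3LYP-D3(BJ)/def2-SVP in the gas phase, in electronic energy, above the separated molecules. The whole step carries a -45.6 kcal/mol reaction energy at B3LYP-D3(BJ)/def2-SVP in the gas phase, in electronic energy, between the separate, relaxed molecules of the two sides.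

Do those two numbers belong to the step, or to this one level? First in line for the test is B3LYP/6-31G(d). The same saddle point now comes out with a 13.6 kcal/mol barrier at B3LYP/6-31G(d)//B3LYP-D3(BJ)/def2-SVP in the gas phase, in electronic energy, above the separated molecules. For the step as a whole there is a -36.9 kcal/mol reaction energy at B3LYP/6-31G(d)//B3LYP-D3(BJ)/def2-SVP in the gas phase, in electronic energy, between the separate, relaxed molecules of the two sides. What is the distance from the starting level? Here, going from B3LYP-D3(BJ)/def2-SVP to B3LYP/6-31G(d)//B3LYP-D3(BJ)/def2-SVP, in electronic energy in the gas phase, raises the barrier, counted from the separated molecules, by 8.1 kcal/mol.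

A different name comes next, PBE0-D3(BJ)/def2-TZVP. The saddle point receives an 8.4 kcal/mol barrier at PBE0-D3(BJ)/def2-TZVP//B3LYP-D3(BJ)/def2-SVP in the gas phase, in electronic energy, above the separated molecules. The two sides of the step stand apart by a -47.1 kcal/mol reaction energy at PBE0-D3(BJ)/def2-TZVP//B3LYP-D3(BJ)/def2-SVP in the gas phase, in electronic energy, between the separate, relaxed molecules of the two sides. And the distance this time? For this pair, going from B3LYP-D3(BJ)/def2-SVP to PBE0-D3(BJ)/def2-TZVP//B3LYP-D3(BJ)/def2-SVP, in electronic energy in the gas phase, raises the barrier, counted from the separated molecules, by 2.9 kcal/mol.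

The same three questions go to M06-2X/6-311+G(d,p). Its single point yields a 10.1 kcal/mol barrier at M06-2X/6-311+G(d,p)//B3LYP-D3(BJ)/def2-SVP in the gas phase, in electronic energy, above the separated molecules. Over the step as a whole it yields a -46.4 kcal/mol reaction energy at M06-2X/6-311+G(d,p)//B3LYP-D3(BJ)/def2-SVP in the gas phase, in electronic energy, between the separate, relaxed molecules of the two sides. Once again the sceptic asks for the shift. In this case, going from B3LYP-D3(BJ)/def2-SVP to M06-2X/6-311+G(d,p)//B3LYP-D3(BJ)/def2-SVP, in electronic energy in the gas phase, raises the barrier, counted from the separated molecules, by 4.6 kcal/mol.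

Two levels remain, and they differ in basis set. What does each say of this saddle point? The calculation assigns a 10.6 kcal/mol barrier at ωB97X-D/6-311+G(d,p)//B3LYP-D3(BJ)/def2-SVP in the gas phase, in electronic energy, above the separated molecules, and for the step it assigns a -47.7 kcal/mol reaction energy at ωB97X-D/6-311+G(d,p)//B3LYP-D3(BJ)/def2-SVP in the gas phase, in electronic energy, between the separate, relaxed molecules of the two sides. Its shift needs stating as well: going from B3LYP-D3(BJ)/def2-SVP to ωB97X-D/6-311+G(d,p)//B3LYP-D3(BJ)/def2-SVP, in electronic energy in the gas phase, raises the barrier, counted from the separated molecules, by 5.1 kcal/mol. The other basis set leaves the structures untouched and delivers a 12.4 kcal/mol barrier at ωB97X-D/def2-TZVP//B3LYP-D3(BJ)/def2-SVP in the gas phase, in electronic energy, above the separated molecules. The step then stands at a -45.8 kcal/mol reaction energy at ωB97X-D/def2-TZVP//B3LYP-D3(BJ)/def2-SVP in the gas phase, in electronic energy, between the separate, relaxed molecules of the two sides. One last check remains, the shift for this pair: going from B3LYP-D3(BJ)/def2-SVP to ωB97X-D/def2-TZVP//B3LYP-D3(BJ)/def2-SVP, in electronic energy in the gas phase, raises the barrier, counted from the separated molecules, by 6.9 kcal/mol.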